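Three bonds have to be made or broken in `C[N:8]([CH3:1])[CH2:2][O:9]N>>C[N:8]=[CH2:2].N[O:9][CH3:1]`: C1-O9 forms, C1-N8 breaks and C2-O9 breaks. What is called its class here: steps of two public data sets, computed anew, whose bonds form, break and change in order between the same elements and in the same pattern as this one's. The starting material `C[N:8]([CH3:1])[CH2:2][O:9]N` is a single uncharged molecule with six heavy atoms: three carbons, two nitrogens and one oxygen. It is an open chain with single bonds throughout, and no ring is drawn on either side of the arrow. N8 is a tertiary amine nitrogen with three carbons on it and no hydrogen: the methyl carbon C1, another methyl group that carries no label, and the methylene carbon C2. C2 is the link in the chain, bonded to N8 on one side and to O9 on the other, and it carries two hydrogens. O9 has two neighbours, C2 and a terminal amino nitrogen with two hydrogens of its own. The bond from O9 to that amino nitrogen is drawn on both sides of the arrow, as is the bond from N8 to the unlabelled methyl group. Four atoms do the work: C1, N8, C2 and O9. The methyl carbon C1 starts on N8 and ends on O9, with three hydrogens on it on both sides of the arrow. At the saddle point these reacting atoms form a ring of four atoms. One molecule gives two. C2-N8 rises to a double bond in the imine `[CH2:2]=[N:8]C`, where N8 now bears the unlabelled methyl group and C2 is a methylene end. The other product is methoxyamine, `[CH3:1][O:9]N`, where O9 now bears the methyl group C1 beside the amino group. Geometries from B3LYP-D3(BJ)/def2-SVP; on them electronic energies in the gas phase, barriers from the minimum at the reactant end of the path. From M06-2X/def2-TZVP to ωB97M-V/def2-TZVP this step's barrier goes from 95.0 kcal/mol to 91.7 kcal/mol: by -3.3 kcal/mol. The class's own record, 143 steps computed alike: a median move of -3.2 kcal/mol, eight of ten from -3.8 kcal/mol to -2.0 kcal/mol: this step lies inside that span. In eight of ten or more of these steps the class's median, added to the barrier at M06-2X/def2-TZVP, gave the barrier at ωB97M-V/def2-TZVP to within 1.2 kcal/mol: on a next step of the class computed alike allow for that much. On this step itself 95.0 kcal/mol with the median added gives 91.8 kcal/mol, 0.1 kcal/mol from the 91.7 kcal/mol at ωB97M-V/def2-TZVP: within that allowance; without the median added the miss is 3.3 kcal/mol; this step is itself among the 143 steps counted.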